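`C/[N:9]=[N+:5](\C)[N-:1]C(=O)C(F)(F)F.C/[CH:2]=[CH:8]/C`

Two bonds have to be made in this step, N9-C2 and N1-C8, and you can read both off the reaction `C/[N:9]=[N+:5](\C)[N-:1]C(=O)C(F)(F)F.C/[CH:2]=[CH:8]/C>>C[N:9]1[N:5](C)[N:1](C(=O)C(F)(F)F)[C@H:8](C)[C@H:2]1C`. The step drawn here, read from left to right, is a 1,3-dipolar cycloaddition of an azimine to an alkene.

What is the azimine? Look at `C/[N:9]=[N+:5](\C)[N-:1]C(=O)C(F)(F)F`: it is a chain of three nitrogen atoms, N9, N5 and N1. N9 carries a methyl group and is drawn with a double bond to N5. N5, the middle atom of the chain, carries a second methyl group and the formal positive charge. N1 carries the formal negative charge and a trifluoroacetyl group, attached through its carbonyl carbon.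

And the alkene? It is `C/[CH:2]=[CH:8]/C`, drawn trans, with C2 and C8 joined by the double bond. Each of these two carbons bears one methyl group and one hydrogen.

Which atoms meet? The end nitrogen N9 meets C2, and the other end nitrogen, N1, meets C8. At the saddle point the reacting atoms form a ring of five atoms.

What has to be broken, then? No bond breaks in this drawing. N9-N5 drops to a single bond, and C2-C8 drops to a single bond. N5-N1 is drawn as a single bond on both sides of the arrow.

What do you get? The product `C[N:9]1[N:5](C)[N:1](C(=O)C(F)(F)F)[C@H:8](C)[C@H:2]1C` holds a new ring of five atoms, closed by N9-C2 and N1-C8, and it carries no formal charge. In that ring N9 and N5 each bear a methyl group, N1 bears the trifluoroacetyl group, and C2 and C8 each bear a methyl group and a hydrogen.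

Counted from the separated molecules: electronic energies, gas phase, geometries from B3LYP-D3(BJ)/def2-SVP throughout. At M06-2X/def2-TZVP this step's barrier is 12.7 kcal/mol, at ωB97M-V/def2-TZVP 11.3 kcal/mol: a move by -1.4 kcal/mol. Among the 162 steps of its class computed alike the median move is -0.6 kcal/mol; between -1.4 kcal/mol and +0.2 kcal/mol lie eight of ten: this step lies at the lower edge of that span. The barrier at M06-2X/def2-TZVP with the class's median added came within 0.8 kcal/mol of the barrier at ωB97M-V/def2-TZVP in eight of ten or more of these steps: allow for as much on a next step of the class. This step's own sum, 12.1 kcal/mol, misses its barrier at ωB97M-V/def2-TZVP by 0.8 kcal/mol: within the allowance; without the median added the miss is 1.4 kcal/mol; this step is one of the 162 steps counted.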